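Both channels begin with the same two molecules, `N[C:4](N)=[NH:1]` and `C[C:7](=O)[NH2:8]`. In the first, C4 carries two amino groups and is double-bonded to the imine nitrogen N1. In the second, C7 bears a methyl group and the carbonyl oxygen and is single-bonded to the amino nitrogen N8. The four labelled atoms make up a ring of four atoms at either saddle point, and each channel gives one molecule as its product.

The fork lies in how the four atoms are paired. In channel 2, written `N[C:4](N)=[NH:1].C[C:7](=O)[NH2:8]>>C[C:7](=O)[C:4](N)(N)[NH:1][NH2:8]`, C7-C4 forms, N8-N1 forms and C7-N8 breaks. In channel 1, written `N[C:4](N)=[NH:1].C[C:7](=O)[NH2:8]>>C[C:7](=O)[NH:1][C:4](N)(N)[NH2:8]`, C4-N8 forms, N1-C7 forms and C7-N8 breaks. In both products C4-N1 drops to a single bond.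

The forecaster reasoned that channel 1 pairs a lone-pair nitrogen with an electron-poor carbon at each of its two new bonds. It reasoned that the amino groups should enrich the imine nitrogen. The forecaster argued that channel 2 would force two electron-poor carbons onto each other and two lone-pair nitrogens onto each other. In the forecaster's view none of the attached groups would relieve that mismatch. The forecaster expected that channel 1 would have the lower barrier, and that the gap between the two would be wide.

The geometries come next, channel 2 being taken up before channel 1. For channel 2 the calculation places C7-C4 at 1.84 Å and N8-N1 at 1.96 Å and C7-N8 at 1.56 Å at the transition state of channel 2. For channel 1 the calculation places C4-N8 at 1.89 Å and N1-C7 at 1.55 Å and C7-N8 at 1.66 Å at the transition state of channel 1. The amide bond is the one changing bond that the two channels share as a breaking bond, and on it the calculation finds that C7-N8 at the transition state of channel 2, 1.56 Å, is shorter than that bond at the transition state of channel 1, 1.66 Å.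

A word on definitions is needed for what comes next: by bond order is meant the Wiberg bond order in the IAO basis, by charge the IAO charge, at B3LYP-D3(BJ)/def2-SVP on the data set's geometries. Within channel 2, at the transition state of channel 2, C7-C4 is further along than C7-N8. Within channel 1, N1-C7 is further along than C4-N8 at the transition state of channel 1, and at the transition state of channel 1, C4-N8 and C7-N8 are about equally far along. The charges on the ring atoms of channel 1 come out as -0.49 e on N1 at the transition state of channel 1, 0.45 e on C7 and -0.50 e on N8. For channel 2 the calculation gives 0.39 e on C7 at the transition state of channel 2, -0.41 e on N8 and -0.29 e on N1. On where the saddle points stand between the two sides, the transition state is central in both channels.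

For the energies a convention is required: what follows is electronic energy at B3LYP-D3/TZVP in the gas phase wherever nothing else is named, with each barrier counted from the separate reactants, each as the data set optimised it on its own. The energies are the RGD1 data set's own, at B3LYP-D3/TZVP; the set assigned each saddle point to its reaction with a trained classifier and reports no path followed from any of them at a DFT level; bond orders and charges are ours, at B3LYP-D3(BJ)/def2-SVP on the data set's geometries. On the two barriers: the blind forecast that channel 1 would have the lower barrier holds: the barrier in electronic energy at B3LYP-D3/TZVP in the gas phase (above the separate reactants, each as the data set optimised it on its own) on channel 1, 44.0 kcal/mol, is lower than that on channel 2, 97.6 kcal/mol. As the calculation has it, the barrier in electronic energy at B3LYP-D3/TZVP in the gas phase (above the separate reactants, each as the data set optimised it on its own) of channel 2 lies 53.6 kcal/mol above that of channel 1. On the size of the gap: the blind forecast of 28.0 kcal/mol for the gap by which channel 1 would lie below the other, both barriers taken in electronic energy at B3LYP-D3/TZVP in the gas phase (above the separate reactants, each as the data set optimised it on its own), came out 25.6 kcal/mol too small. By these barriers, channel 1 is favoured over channel 2, of the channels that the data set holds from this reactant. For the two product sides the calculation finds that the reaction energy in electronic energy at B3LYP-D3/TZVP in the gas phase (between the molecules of the two sides, each as the data set optimised it on its own) on channel 2, 37.7 kcal/mol, is higher than that on channel 1, -1.7 kcal/mol.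

Which length of the shared breaking bond goes with the lower barrier?

In this pair the lower barrier in electronic energy at B3LYP-D3/TZVP in the gas phase goes with the longer C7-N8 distance at the transition state.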